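Bonds to make and break in `CO[C:3]1=[C:4](COC(C)=O)[C@H:7]2CC[C@@H:1]1[C:6]2=[O:9]>>CO[C:3]1=[CH:1]CC[CH:7]=[C:4]1COC(C)=O.[C-:6]#[O+:9]`: C7-C6 and C1-C6 break, and the drawing has no new bond between atoms that were apart. Reading it slowly, C6 is the one-carbon bridge, joined to both ring-junction carbons C1 and C7, and it carries O9 as a ketone. C6 and O9 leave together as carbon monoxide. The other bridge is the two-carbon chain between C1 and C7. The methoxy group stands on C3, and the acetoxymethyl group stands on C4. In the six-membered ring left over, C4-C3 drops to a single bond, while C7-C4 and C3-C1 each rise to a double bond; in the departing carbon monoxide, C6-O9 rises to a triple bond. As drawn, from left to right, this step is a cheletropic loss of carbon monoxide from a cyclic ketone to a diene.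

Note to self on the setup: the saddle point and the minima on both sides were optimised at B3LYP-D3(BJ)/def2-SVP. The levels B3LYP-D3(BJ)/def2-TZVP and PBE0-D3(BJ)/def2-SVP are single points on those structures. What I want to pin down for this one saddle point: how far does the barrier move from level to level, and in which direction? How far does the energy of the two sides move?

Energies are given in electronic energy at B3LYP-D3(BJ)/def2-SVP in the gas phase and a barrier is counted from the reactant at its lowest located minimum, unless something else is named.

Start with the basis set: going from B3LYP-D3(BJ)/def2-SVP to B3LYP-D3(BJ)/def2-TZVP//B3LYP-D3(BJ)/def2-SVP, in electronic energy in the gas phase, lowers the barrier, counted from the reactant at its lowest located minimum, by 1.9 kcal/mol. Then the switch of functional at the small basis set: going from B3LYP-D3(BJ)/def2-SVP to PBE0-D3(BJ)/def2-SVP//B3LYP-D3(BJ)/def2-SVP, in electronic energy in the gas phase, raises the barrier, counted from the reactant at its lowest located minimum, by 7.0 kcal/mol.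

Now for the heights of this step themselves, in that same order: one set of structures, the saddle point and the minima on both sides as optimised at B3LYP-D3(BJ)/def2-SVP, gives a barrier in electronic energy above the reactant at its lowest located minimum in the gas phase of 31.5 kcal/mol at B3LYP-D3(BJ)/def2-SVP, 29.6 kcal/mol at B3LYP-D3(BJ)/def2-TZVP and 38.5 kcal/mol at PBE0-D3(BJ)/def2-SVP.

Now the reaction energies, for the diene plus carbon monoxide against the bicyclic ketone. The starting entry in my notes is an 8.4 kcal/mol reaction energy at B3LYP-D3(BJ)/def2-SVP in the gas phase, in electronic energy, between the separate, relaxed molecules of the two sides. Next comes a 2.6 kcal/mol reaction energy at B3LYP-D3(BJ)/def2-TZVP//B3LYP-D3(BJ)/def2-SVP in the gas phase, in electronic energy, between the separate, relaxed molecules of the two sides. The entry that closes the list is a 19.2 kcal/mol reaction energy at PBE0-D3(BJ)/def2-SVP//B3LYP-D3(BJ)/def2-SVP in the gas phase, in electronic energy, between the separate, relaxed molecules of the two sides.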